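`CCOC(=O)c1ccc(/[N:8]=[C:3](\C)[N:6]=[N+:4]=[N-:2])cc1`

The drawing puts an aryl ring with a para ethyl ester on N8, a methyl group on C3, and an azide on C3 through N6: `CCOC(=O)c1ccc(/[N:8]=[C:3](\C)[N:6]=[N+:4]=[N-:2])cc1>>CCOC(=O)c1ccc(-[n:8]2[c:3](C)[n:6][n:4][n:2]2)cc1`. The azide chain runs N6, N4, N2, and N2 is its free end. The new bond is N8-N2, and no bond breaks as drawn. The product carries a five-membered ring of four nitrogens and one carbon. As drawn, from left to right, this step is an azide-tetrazole ring closure.

The forecaster reasoned that N8 could reach N2 with its lone pair once the azide arm folded toward it. It thought the ester would make N8 less nucleophilic and push the barrier up slightly. The methyl group on C3 was thought to help slightly. The forecaster assumed the lowest reactant minimum would have the azide turned away from N8, and that reaching the reactive shape would add to the barrier. The forecaster expected the step to run downhill, since a stable ring and a new sigma bond should outweigh the loss of the azide's own delocalization.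

How high is the climb? Unless something else is named, an energy here is an electronic energy at ωB97M-V/def2-TZVP on geometries from B3LYP-D3(BJ)/def2-SVP in the gas phase, and a barrier is counted from the reactant at its lowest located minimum. The calculation gives a 15.3 kcal/mol barrier in electronic energy above the reactant at its lowest located minimum at ωB97M-V/def2-TZVP//B3LYP-D3(BJ)/def2-SVP in the gas phase. On the height of the climb, the blind forecast of 18.0 kcal/mol for the barrier in electronic energy above the reactant at its lowest located minimum at ωB97M-V/def2-TZVP//B3LYP-D3(BJ)/def2-SVP in the gas phase came out 2.7 kcal/mol too high.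

That is the bare electronic energy, and other kinds of energy can be quoted for the same saddle point. Next comes a 14.8 kcal/mol barrier in electronic energy with zero-point energy above the reactant at its lowest located minimum at ωB97M-V/def2-TZVP//B3LYP-D3(BJ)/def2-SVP in the gas phase. Then the calculation has a 14.3 kcal/mol barrier in enthalpy above the reactant at its lowest located minimum at ωB97M-V/def2-TZVP//B3LYP-D3(BJ)/def2-SVP in the gas phase. The free energy brings a 15.5 kcal/mol barrier in free energy (harmonic, 1 atm) above the reactant at its lowest located minimum at ωB97M-V/def2-TZVP//B3LYP-D3(BJ)/def2-SVP in the gas phase. A different handling of the low modes brings a 15.3 kcal/mol barrier in free energy (low modes after Grimme, 1 atm) above the reactant at its lowest located minimum at ωB97M-V/def2-TZVP//B3LYP-D3(BJ)/def2-SVP in the gas phase. The standard state is the reference amount of each species, a fixed pressure for a gas or a fixed concentration for a dissolved species, from which a free energy is counted. Changing the standard state gives a 15.5 kcal/mol barrier in free energy (harmonic, 1 M) above the reactant at its lowest located minimum at ωB97M-V/def2-TZVP//B3LYP-D3(BJ)/def2-SVP in the gas phase.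

Now the method. With the saddle point and the minima on both sides kept as optimised at B3LYP-D3(BJ)/def2-SVP, the barrier in electronic energy above the reactant at its lowest located minimum in the gas phase comes to 14.6 kcal/mol at B3LYP-D3(BJ)/def2-SVP, 15.9 kcal/mol at M06-2X/6-31G(d), 15.3 kcal/mol at PBE0-D3(BJ)/def2-SVP, 16.2 kcal/mol at ωB97X-D/def2-SVP and 15.3 kcal/mol at ωB97M-V/def2-TZVP.

Solvent comes last. Going from the gas phase to the SMD (solvation model based on density) continuum model of acetonitrile at B3LYP-D3(BJ)/def2-SVP, in electronic energy, lowers the barrier, counted from the reactant at its lowest located minimum, by 1.2 kcal/mol.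

Where does the step lead? The path ends with a reaction energy in electronic energy between the minima at the two ends of the path at ωB97M-V/def2-TZVP//B3LYP-D3(BJ)/def2-SVP in the gas phase that comes to -16.8 kcal/mol. The blind forecast of -17.0 kcal/mol for the reaction energy in electronic energy between the separate, relaxed molecules of the two sides at ωB97M-V/def2-TZVP//B3LYP-D3(BJ)/def2-SVP in the gas phase came out 0.1 kcal/mol too low, which counts as a hit.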